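Which bonds change in this step, and what stands on each side of it?

Start with the drawing and with the groups on and beside its reacting atoms: `C[C@@H:4]1[C:1](c2ccoc2)=[CH:6][CH2:3][S:7]1(=O)=O>>C/[CH:4]=[C:1](\c1ccoc1)[CH:6]=[CH2:3].O=[S:7]=O`.

As drawn, from left to right, this step is a cheletropic loss of sulfur dioxide from a 3-sulfolene to a diene.

The reactant is a five-membered ring built from one sulfur atom and four carbons. S7 bears two oxygen atoms, and its two ring bonds run to C4 and C3. C4 is a stereocentre carrying a methyl group and one hydrogen, and C3 is a methylene carbon. C1, the ring neighbour of C4, carries a furan ring through one of that ring's carbons, and a double bond joins C1 to C6. The product side holds two molecules: an open-chain diene, and sulfur dioxide, made up of S7 and its two oxygen atoms. Two bonds break, C4-S7 and C3-S7. No bond forms between atoms that were unbonded in the reactant. C4-C1 rises to a double bond, C6-C3 rises to a double bond, and C1-C6 drops to a single bond. The stereocentre at C4 is gone in the diene, where the methyl group on C4 and the furan ring on C1 stand on the same side of the C4-C1 double bond. C3 is the terminal methylene carbon of the diene.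

The level is B3LYP-D3(BJ)/def2-SVP in the gas phase, for geometries and harmonic frequencies too; the class is one in which one molecule becomes two; the two reaction energies told here are taken between the separate, relaxed molecules of the two sides, as the product side's energy less the reactant side's. A correction of -3.8 kcal/mol leads from this step's reaction energy of 12.2 kcal/mol in electronic energy to 8.4 kcal/mol with zero-point energy. Splitting one molecule into two turns some vibrations into free motion; each vibration holds zero-point energy even at absolute zero, and the product side carries less of that energy. Taking every class together, over 8,144 computed steps in which one molecule becomes two, none larger than 24 non-hydrogen atoms, the median of the corrections is -3.8 kcal/mol and four in five fall between -5.0 kcal/mol and -2.4 kcal/mol; a step of an unknown class can go by this: take 3.8 kcal/mol off its electronic reaction energy, give or take 1.4 kcal/mol. In this class by itself 493 steps are counted: a median correction of -3.5 kcal/mol, with four in five from -3.8 kcal/mol to -3.2 kcal/mol; the step told here stands at the lower end of that range. With the class known, take 3.5 kcal/mol off a further step's electronic reaction energy to get the one with zero-point energy, with a margin of 0.3 kcal/mol, that range's farthest reach from its median; the two margins come from how far the corrections scatter; the error of the level itself is in neither. On this step the rule by the count of molecules gives 8.4 kcal/mol, which is the computed value to the tenth. By the class's rule the estimate is 12.2 kcal/mol less 3.5 kcal/mol, or 8.7 kcal/mol: a gap of 0.3 kcal/mol to the computed 8.4 kcal/mol, inside that rule's margin of 0.3 kcal/mol; of the two the rule by the count of molecules lands nearer. With the geometries unchanged, a better level, ωB97M-V/def2-TZVP, gives this step an electronic reaction energy of +20.0 kcal/mol.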